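Student: In `C(CC1CCNCC1)N1CCn2nc(cc2C1=O)C(=O)N[C@H]([C:5]#[CH:2])CC(=O)O.c1c(OC)ccc(c1)[N:8]=[N+:9]=[N-:3]>>C1(c2n(nc(C(N[C@@H](CC(=O)O)[c:5]3[cH:2][n:8](-c4ccc(OC)cc4)[n:9][n:3]3)=O)c2)CCN1CCC1CCNCC1)=O`, which bonds change, and what is the barrier?

Tutor: Begin with the drawing and the groups around the reacting atoms. In the substrate, C2 carries only its hydrogen. Its neighbour C5 is bonded to the stereocentre carbon, which holds an amide nitrogen and a methylene bearing the carboxylic acid. In the anisyl azide, N8 is bonded to the aromatic ring, with the methoxy group para to it. N9 is the middle nitrogen, with a formal plus charge, and N3 is the terminal one, with a formal minus charge.

As drawn, the step is a cycloaddition of an azide to a terminal alkyne that gives the 1,4-triazole.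

Now compare the two sides. C2-N8 forms and C5-N3 forms. Every atom of the two reactants appears in the product, which carries a five-membered ring. C2-C5 is drawn as a triple bond in the substrate, and N8-N9 and N9-N3 are drawn as double bonds in the anisyl azide. In the product, all three are ring bonds.

That leaves some open questions. At the transition state, how far apart are the atoms of each new bond? Does the carbon with only a hydrogen stand at the same distance from its nitrogen as the carbon with the substituent?

Now your second question: how high is it?

A neural network potential named OrbMol v2 supplied both geometries and energies. The potential approximates ωB97M-V/def2-TZVPD. A small network trained on related steps at the potential's target DFT level corrected geometries and energies alike.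

C2-N8 at the transition state, 2.13 Å, and C5-N3, 2.13 Å, are about the same. For comparison, the product has C2-N8 of length 1.35 Å at the path's end and a C5-N3 distance of 1.36 Å at the path's end.

What do the bonds look like in electronic terms? Here, GFN2-xTB provided the Wiberg bond orders and the charges. The two new bonds show a bond order of 0.25 for C2-N8 at the transition state and a bond order of 0.28 for C5-N3. The other three bonds show a bond order of 2.58 for C2-C5, a bond order of 1.44 for N8-N9 and a bond order of 2.08 for N9-N3.

Note that the measure is gas-phase electronic energy, from the partners' complex. This step has a barrier that comes to 25.9 kcal/mol. The start is one located arrangement of the partners, in one conformer, which need not be the lowest.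

And how does the product compare with the reactants in energy? The step comes with an energy change of -67.4 kcal/mol from the first minimum to the last.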